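Start with the groups in `COB(OC)[C@H]1[C@H](C)[C@@:5]2(C)[N:3]=[N:6][C@@H:2]1[N:7]=[N:8]2>>COB(OC)[C@H]1[C@H](C)[C:5](C)=[N:3][N:6]=[CH:2]1.[N:7]#[N:8]`: C5 carries a methyl group, C2 carries one hydrogen, and each of these two bridgehead carbons has a ring carbon as neighbour. The neighbour of C5 bears a methyl group and a hydrogen; the neighbour of C2 bears a hydrogen and the dimethoxyboryl group, with boron bonded straight to the ring carbon and two methoxy groups on boron. As drawn, from left to right, this step is a retro-Diels-Alder loss of dinitrogen from the bicyclic adduct of an azine and an alkene.

The reactant is a bicycle with eight ring atoms, and C5 and C2 are joined by three bridges of two atoms each: N3 and N6, drawn with a double bond between them; N7 and N8, also drawn with a double bond; and the two substituted ring carbons, linked by a single bond. C5 is bonded to N3 and N8, C2 to N6 and N7. Each pair of bridges makes a six-membered ring. Two bonds break: C5-N8 and N7-C2. That frees N7 and N8 as dinitrogen, where N8-N7 rises to a triple bond. The other product has one six-membered ring with a new carbon-nitrogen-nitrogen-carbon chain in it: C5-N3 rises to a double bond at the carbon with the methyl group, C2-N6 rises to a double bond at the carbon with the hydrogen, and N6-N3 drops to a single bond.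

Geometries from B3LYP-D3(BJ)/def2-SVP; on them electronic energies in the gas phase, barriers from the reactant at its lowest located minimum. +1.3 kcal/mol: by so much this step's barrier moves from M06-2X/def2-TZVP, 11.7 kcal/mol, to ωB97M-V/def2-TZVP, 13.0 kcal/mol. The class's own record, 376 steps computed alike: a median move of +1.3 kcal/mol, eight of ten from +1.2 kcal/mol to +1.5 kcal/mol: this step lies inside that span. For a next step of this class computed alike, add the class's median to its barrier at M06-2X/def2-TZVP and allow 0.2 kcal/mol either way for the barrier at ωB97M-V/def2-TZVP: eight of ten or more of the counted steps lay inside. With nothing added this step's barriers at M06-2X/def2-TZVP and at ωB97M-V/def2-TZVP lie 1.3 kcal/mol apart; adding the median gives 13.0 kcal/mol and leaves 0.0 kcal/mol: within the allowance. This step is itself among the 376 steps counted.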